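This discussion opens at the reactant end of the path, where the two partners carry their bonds as drawn. The reaction is `C/[N+:1]([O-:5])=[CH:8]/c1cccs1.C[C:3](CC#N)=[CH2:6]>>C[N:1]1[O:5][CH2:6][C@@:3](C)(CC#N)[C@@H:8]1c1cccs1`. One partner, `C/[N+:1]([O-:5])=[CH:8]/c1cccs1`, contains a unit of three atoms, O5, N1 and C8. O5 bears the negative formal charge and N1 the positive one. N1 also carries a methyl group and is double-bonded to C8, which bears a thiophene ring. The other partner, `C[C:3](CC#N)=[CH2:6]`, has its double bond between C3 and C6. C3 carries a methyl group and a methylene arm ending in the cyano group, and C6 is a methylene end.

Setting the two sides of the drawing against each other gives the bookkeeping. C8-C3 forms and O5-C6 forms, so two bonds are new. C8-N1 drops to a single bond, and C3-C6 drops to a single bond. N1-O5 is drawn single on both sides. The drawn product, `C[N:1]1[O:5][CH2:6][C@@:3](C)(CC#N)[C@@H:8]1c1cccs1`, contains a ring of five atoms: N1, O5, C6, C3 and C8. In that ring N1 keeps its methyl group, C8 keeps the thiophene ring, and C3 keeps both of its substituents.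

The step drawn here, read from left to right, is a 1,3-dipolar cycloaddition of a nitrone to an alkene. The path discussed here is the exo one, with the methyl group on C3 as the reference group, and at the transition state the reacting atoms form a ring of five atoms.

What follows is electronic energy at B3LYP-D3(BJ)/def2-SVP in the gas phase wherever nothing else is named, with each barrier counted from the complex of the two partners. Throughout, by bond order is meant the Wiberg bond order in the IAO basis. The atoms to follow are the pair C8 and C3 and the pair O5 and C6. In the calculation, 2% into the stretch of the path in which the bonds change, the electronic energy at B3LYP-D3(BJ)/def2-SVP in the gas phase stands at 9.7 kcal/mol above the complex of the two partners; C8-C3 is 2.77 Å long (bond order 0.04), O5-C6 is 2.43 Å long (0.08).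

Where along this stretch does the transition state lie? The transition state comes at 53% of the stretch of the path in which the bonds change. How far have the bond changes come at that transition state? Judged by how far the bond changes have come at the transition state, 46% on average (under 40% early, over 60% late), the transition state is central; the per cent of the stretch says where it lies on the way, which is another measure. Along the path the bonds change in one stage. How high does the transition state stand? The computed climb is a 25.3 kcal/mol barrier in electronic energy above the complex of the two partners at B3LYP-D3(BJ)/def2-SVP in the gas phase, and beside it stands a 27.4 kcal/mol barrier in electronic energy above the complex of the two partners at ωB97M-V/def2-TZVP//B3LYP-D3(BJ)/def2-SVP in the gas phase.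

The saddle point itself is read at the same two pairs of atoms, C8 with C3 and O5 with C6. There, 53% into the stretch of the path in which the bonds change, the electronic energy at B3LYP-D3(BJ)/def2-SVP in the gas phase stands at 25.3 kcal/mol above the complex of the two partners; C8-C3 is 2.19 Å long (bond order 0.41), O5-C6 is 1.94 Å long (0.48). The point at 53% of that stretch is not the path's end: its energy stands 33.4 kcal/mol above the minimum at the product end of the path. The calculation gives a reaction energy in electronic energy between the minima at the two ends of the path at B3LYP-D3(BJ)/def2-SVP in the gas phase that comes to -8.1 kcal/mol.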